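`C[Si](C)(C)[C@H:2]1[CH:4]=[CH:1][O:6]1>>C[Si](C)(C)/[CH:2]=[CH:4]/[CH:1]=[O:6]`

`c1cc([C@H:2]2[CH:4]=[CH:1][O:6]2)ccn1>>c1cc(/[CH:2]=[CH:4]/[CH:1]=[O:6])ccn1`

As drawn, from left to right, either reaction is a four-electron ring opening of a 2H-oxete.

The one group on C2 is all that separates the two structures: the trimethylsilyl member carries three methyl groups on a silicon atom, bound to C2 through that silicon, and the 4-pyridyl member carries a pyridine ring, bound to C2 through the ring carbon para to the nitrogen. Each starting molecule is a four-membered ring of three carbons and one oxygen. C2 is the saturated ring carbon, with one hydrogen beside the varied group, and it is bonded to O6 and C4. C4 and C1 each carry one hydrogen and share the ring's double bond, and C1 is bonded to O6. In both members one bond breaks, O6-C2, and the ring opens. O6-C1 rises to a double bond, C4-C2 rises to a double bond, and C1-C4 drops to a single bond. The varied group therefore stands on an atom of the breaking bond. Each product is an open-chain unsaturated aldehyde, with the aldehyde carbon C1 at one end of the chain and the varied group at the other.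

Both members' barriers are counted from the reactant at its lowest located minimum; the geometries come from B3LYP-D3(BJ)/def2-SVP for both levels; no lower barrier is named where the two lie within 1.0 kcal/mol; every barrier below is an electronic energy in the gas phase.

At B3LYP/def2-SVP the calculation gives 25.5 kcal/mol for the trimethylsilyl member and 19.0 kcal/mol for the 4-pyridyl member; the 4-pyridyl member's is the lower by 6.5 kcal/mol.

The trimethylsilyl member comes to a barrier of 25.4 kcal/mol at B3LYP-D3(BJ)/def2-SVP, the 4-pyridyl member to one of 18.9 kcal/mol, a gap of 6.5 kcal/mol with the 4-pyridyl member as the lower.

The change from B3LYP/def2-SVP to B3LYP-D3(BJ)/def2-SVP moves the trimethylsilyl member's barrier by -0.1 kcal/mol and the 4-pyridyl member's by -0.1 kcal/mol; the gap, the 4-pyridyl member's barrier less the trimethylsilyl member's, stays at -6.5 kcal/mol: unchanged to the tenth.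

For the 368 pairs counted in this class, which 264 reactions make up, the sizes of the moves have these medians: 0.5 kcal/mol for a barrier, 0.2 kcal/mol for a gap; for eight of ten gaps the move is 0.4 kcal/mol or less; where the gap is called at B3LYP/def2-SVP, in 294 pairs, the order holds at B3LYP-D3(BJ)/def2-SVP in 290, turns in none and is too close to call in 4; the count takes in this pair too.

As for a further pair of this class, the gap at B3LYP-D3(BJ)/def2-SVP is estimated as the gap at B3LYP/def2-SVP, plus or minus 0.4 kcal/mol in eight cases of ten; against a gap's 0.2 kcal/mol, a barrier's own median move is 0.5 kcal/mol: twice as much or more; how true either level is lies outside these numbers.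

Worked on this pair: a move of 0.0 kcal/mol, within the allowance of 0.4 kcal/mol; and the order stands: the lower barrier is the 4-pyridyl member's at B3LYP/def2-SVP and at B3LYP-D3(BJ)/def2-SVP.

How often such an estimate holds was counted on some computed cases of the class; for further cases it may hold less often.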